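Which bonds have to be made and broken between the two molecules is read from the reaction as drawn: `COC(=O)[c:11]1[n:10][n:7][cH:5][n:2][n:3]1.CCOC(=O)[C:9]#[CH:1]>>CCOC(=O)[C:9]1=[CH:1][C@@:11]2(C(=O)OC)[N:10]=[N:7][C@@H:5]1[N:2]=[N:3]2`. The step drawn here, read from left to right, is a Diels-Alder reaction of an azine with an alkyne. The azine `COC(=O)[c:11]1[n:10][n:7][cH:5][n:2][n:3]1` is a six-membered ring of four nitrogen atoms and two carbon atoms, and a methyl ester group stands on one of the two carbons. That carbon is C11, with N10 and N3 as its ring neighbours; the other ring carbon, C5, bears a hydrogen and has N7 and N2 as its ring neighbours. The alkyne `[CH:1]#[C:9]C(=O)OCC` is ethyl propiolate: C9 bears the ethyl ester group, and C1, the terminal carbon, bears a hydrogen. Two bonds form, C11-C1 and C5-C9. The new bond C11-C1 joins the ring carbon with the ester group to the alkyne carbon with the hydrogen, and the new bond C5-C9 joins the ring carbon with the hydrogen to the alkyne carbon with the ester group. The drawing shows no pair of atoms that parts company; the bonds already present change only in order. The triple bond C1-C9 becomes a double bond. N3-N2 and N10-N7 each rise to a double bond, while C11-N3, C11-N10, N2-C5 and N7-C5 each drop to a single bond. The product `CCOC(=O)[C:9]1=[CH:1][C@:11]2(C(=O)OC)[N:3]=[N:2][C@H:5]1[N:7]=[N:10]2` is a bicyclic molecule with three six-membered rings that share two bridgehead atoms. These are C11 and C5, and three bridges of two atoms each connect them: N10 and N7, N3 and N2, C1 and C9. One set of geometries, optimised at B3LYP-D3(BJ)/def2-SVP, serves both levels; each reaction energy is taken between the separate, relaxed molecules of the two sides; the comparison is of electronic energies in the gas phase. This step's reaction energy reads -43.9 kcal/mol at B3LYP/def2-SVP and -52.3 kcal/mol at B3LYP-D3(BJ)/def2-SVP: a shift of -8.4 kcal/mol. Within the class, over 182 counted steps, the median shift is -8.8 kcal/mol and eight of ten fall between -11.0 kcal/mol and -6.9 kcal/mol; this step, one of those counted, lies inside that span. For a further step in this class, the reaction energy at B3LYP-D3(BJ)/def2-SVP is estimated as the one at B3LYP/def2-SVP less 8.8 kcal/mol; 2.2 kcal/mol is the margin (how far that span reaches from its median); it is the shift's spread that the margin measures: how near either level comes to the true value is another matter. Worked on this step, -43.9 kcal/mol less 8.8 kcal/mol makes -52.7 kcal/mol; the value computed at B3LYP-D3(BJ)/def2-SVP is -52.3 kcal/mol; the two values lie 0.4 kcal/mol apart, inside the margin; if the 8.8 kcal/mol is left out, the gap comes to 8.4 kcal/mol.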